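What barrier does this step have, and what should I allow for on a next step of its kind?

Start with the drawing, `CCC(=O)[N-:7][N+:9](C)=[CH2:1].C[C:2]#[C:4]C(F)(F)F>>CCC(=O)[N:7]1[N:9](C)[CH2:1][C:2](C)=[C:4]1C(F)(F)F`, and look at what sits on and next to the reacting atoms. As drawn, from left to right, this step is a 1,3-dipolar cycloaddition of an azomethine imine to an alkyne. In `[CH2:1]=[N+:9](C)[N-:7]C(=O)CC` the methylene carbon C1 carries two hydrogens and a double bond to N9. N9 bears a methyl group and the formal positive charge, and it is bonded to N7. N7 bears the formal negative charge and a propanoyl group, joined through its carbonyl carbon. In `C[C:2]#[C:4]C(F)(F)F` a triple bond joins C2 and C4. C2 bears a methyl group and C4 bears a trifluoromethyl group, and neither alkyne carbon carries a hydrogen.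

Two bonds form, C1-C2 and N7-C4. In the same step C1-N9 drops to a single bond, and the triple bond C2-C4 becomes a double bond. The product, `CCC(=O)[N:7]1[C:4](C(F)(F)F)=[C:2](C)[CH2:1][N:9]1C`, holds a new five-membered ring. It runs through N7, N9, C1, C2 and C4 and closes back on N7. C1 is now a ring methylene between N9 and C2. Each nitrogen now has three single bonds and is neutral.

Geometries from B3LYP-D3(BJ)/def2-SVP; on them electronic energies in the gas phase, barriers from the separated molecules. This step's barrier is 7.0 kcal/mol at B3LYP-D3(BJ)/def2-SVP and 12.1 kcal/mol at B3LYP-D3(BJ)/def2-TZVP: it moves by +5.1 kcal/mol. Among the 392 steps of its class computed alike the median move is +4.2 kcal/mol; between +3.2 kcal/mol and +5.2 kcal/mol lie eight of ten: this step lies inside that span. For a next step computed alike, put the B3LYP-D3(BJ)/def2-TZVP barrier at the B3LYP-D3(BJ)/def2-SVP barrier plus the class's median, allowance 1.0 kcal/mol: of the steps counted, eight of ten or more bear that out. Taken as it is, this step's barrier at B3LYP-D3(BJ)/def2-SVP misses the one at B3LYP-D3(BJ)/def2-TZVP by 5.1 kcal/mol; with the median added it reads 11.2 kcal/mol and misses by 0.9 kcal/mol: within the allowance. This step is one of the 392 steps counted.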